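Bonds to make and break in `CS[C:9](=[S:5])[O:4][C:1]1([CH:7](F)F)CCCCC1>>CS[C:9]([SH:5])=[O:4].F[C:7](F)=[C:1]1CCCCC1`: H7-S5 forms, while H7-C7 and C1-O4 break. As drawn, from left to right, this step is a Chugaev elimination.

Left side, one molecule, built on a six-membered carbon ring. Ring carbon C1 has two ring methylene neighbours and carries two substituents and no hydrogen. One substituent is C7, a difluoromethyl carbon holding two fluorines and H7. The other is O4, the oxygen that links C1 to C9. C9 has a double bond to S5 and a single bond to the sulfur of a methylsulfanyl group.

Right side, two molecules. In `F[C:7](F)=[C:1]1CCCCC1`, C7-C1 rises to a double bond, and the two fluorines sit on C7 at the outer end of that bond, with C1 as the ring end. In `CS[C:9](=[O:4])[SH:5]`, O4-C9 rises to a double bond and C9-S5 drops to a single bond, with the methylsulfanyl group on C9 as its third substituent. H7 passes from C7 to S5, which ends up as a thiol sulfur. The reacting atoms H7, S5, C9, O4, C1 and C7 form a ring of six atoms at the transition state.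

Both levels are run on one set of geometries, from B3LYP-D3(BJ)/def2-SVP; the energies are electronic, in the gas phase; by reaction energy is meant the difference between the separate, relaxed molecules of the two sides. From B3LYP/def2-SVP to B3LYP-D3(BJ)/def2-SVP this step's reaction energy goes from 6.1 kcal/mol to 14.4 kcal/mol; that is a shift of +8.3 kcal/mol. Among the 224 steps counted for this class, the shift has a median of +7.8 kcal/mol, eight of ten from +5.5 kcal/mol to +10.0 kcal/mol; this step, one of those counted, lies inside that span. Given a further step of the class, add 7.8 kcal/mol to the value at B3LYP/def2-SVP, and the result estimates that step's reaction energy at B3LYP-D3(BJ)/def2-SVP; 2.3 kcal/mol is the margin (how far that span reaches from its median); it is the shift's spread that the margin measures: how near either level comes to the true value is another matter. Worked on this step, 6.1 kcal/mol plus 7.8 kcal/mol makes 13.9 kcal/mol, where B3LYP-D3(BJ)/def2-SVP gives 14.4 kcal/mol, 0.5 kcal/mol away, inside the margin; without the median shift the two values lie 8.3 kcal/mol apart.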